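In `CC(=O)[C:6]#[N+:8][O-:9].C1C[C:2](=[O:7])C1>>CC(=O)[C:6]1=[N:8][O:9][C:2]2(CCC2)[O:7]1` the bonds to be made are C6-O7 and O9-C2, while C6-N8 drops to a double bond and O7-C2 drops to a single bond. As drawn, from left to right, this step is a 1,3-dipolar cycloaddition of a nitrile oxide to a carbonyl group. The nitrile oxide `CC(=O)[C:6]#[N+:8][O-:9]` carries an acetyl group on C6, and C6 is triple-bonded to N8. N8 bears a formal positive charge and is singly bonded to O9, which bears a formal negative charge. The partner `[O:7]=[C:2]1CCC1` is cyclobutanone, a ring of four carbon atoms in which C2 is the carbonyl carbon, double-bonded to O7 and flanked by two ring methylene groups. The product `CC(=O)[C:6]1=[N:8][O:9][C:2]2(CCC2)[O:7]1` contains a new ring of five atoms: C6, N8, O9, C2 and O7. C2 is now a spiro centre, shared by this new ring and the four-membered carbocycle, and bears both O7 and O9. C6 now bears O7 alongside the acetyl group, and N8 and O9 carry no formal charge. Both barriers are electronic energies in the gas phase, counted from the separated molecules, on geometries from B3LYP-D3(BJ)/def2-SVP. This step's barrier reads 15.3 kcal/mol at B3LYP/def2-SVP and 9.8 kcal/mol at B3LYP-D3(BJ)/def2-SVP, a move by -5.5 kcal/mol. In its class the 74 steps computed alike have a median move of -5.5 kcal/mol; eight of ten moves range from -6.6 kcal/mol to -4.8 kcal/mol: this step lies inside that span. Take what B3LYP/def2-SVP gives for the barrier of a next step computed alike, add the class's median, and the result estimates the B3LYP-D3(BJ)/def2-SVP barrier within an allowance of 1.1 kcal/mol: in the class itself that held for eight of ten or more of the steps. If nothing is added, this step's barrier at B3LYP/def2-SVP is 5.5 kcal/mol off the one at B3LYP-D3(BJ)/def2-SVP; the class's median added gives a sum of 9.8 kcal/mol, 0.0 kcal/mol away: within the allowance. This step is one of the 74 steps counted.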